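`O=c1o[cH:7][c:1](-c2ccccc2)[cH:2][cH:9]1.[CH:4]#[CH:8]>>O=C1O[C@H:7]2[C:1](c3ccccc3)=[CH:2][C@@H:9]1[CH:4]=[CH:8]2`

`O=c1o[cH:7][c:1](-c2ccccc2)[cH:2][cH:9]1.FC(F)(F)[C:4]#[CH:8]>>O=C1O[C@@H:7]2[C:1](c3ccccc3)=[CH:2][C@H:9]1[C:4](C(F)(F)F)=[CH:8]2`

Taken from left to right as drawn, the one reaction is a Diels-Alder reaction of a 2-pyrone with an alkyne and so is the other.

Both reactions start from the same pyrone, a six-membered ring of five carbons and one oxygen: C7 stands next to the ring oxygen, C1 carries a phenyl group, C2 and C9 carry a hydrogen each, and the carbonyl carbon closes the ring between C9 and the ring oxygen. Beside this pyrone, the left-hand side of the hydrogen member holds an alkyne with a hydrogen on each of C4 and C8; the left-hand side of the trifluoromethyl member holds an alkyne with a trifluoromethyl group on C4 and a hydrogen on C8. The right-hand side of each reaction is one bridged lactone: C7 and C9 are the bridgeheads, joined by three two-atom bridges, namely the ring oxygen with the carbonyl carbon, C1 with C2, and C8 with C4. The right-hand side has two bonds that the left-hand side lacks, C9-C4 and C7-C8, and no bond between two atoms is gone. Within the pyrone ring, C2-C1 rises to a double bond, while C9-C2 and C1-C7 drop to single bonds; the triple bond C4-C8 is a double bond on the right-hand side. The one group that is changed is the substituent on C4: a hydrogen in the hydrogen member, a trifluoromethyl group in the trifluoromethyl member. On both sides it sits directly on C4, an atom whose bonds change; on the right-hand side that atom is bonded to the bridgehead C9.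

Gas phase and electronic energy are common to the four reaction energies; reactants and products keep the structures optimised at B3LYP-D3(BJ)/def2-SVP, at whichever level their energy is computed; lower means further towards the negative; at 1.0 kcal/mol or less apart, two reaction energies are too close to call; both reaction energies are defined alike: the difference between the separate, relaxed molecules of the two sides, with the left-hand side subtracted.

The hydrogen member has a reaction energy of -34.0 kcal/mol at B3LYP/def2-SVP, the trifluoromethyl member one of -38.4 kcal/mol: a difference of 4.4 kcal/mol, and the trifluoromethyl member lies lower.

Taken at B3LYP-D3(BJ)/def2-SVP, the reaction energy is -40.3 kcal/mol in the hydrogen member's case and -46.4 kcal/mol in the trifluoromethyl member's; the trifluoromethyl member's reaction energy is the lower of the two, by 6.1 kcal/mol.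

Subtracting the hydrogen member's reaction energy from the trifluoromethyl member's gives the energy of a formal exchange: the trifluoromethyl member's reaction forwards, the hydrogen member's backwards.

The shifts from B3LYP/def2-SVP to B3LYP-D3(BJ)/def2-SVP are -6.3 kcal/mol (the hydrogen member) and -8.0 kcal/mol (the trifluoromethyl member); that takes the difference from -4.4 kcal/mol to -6.1 kcal/mol: a change of 1.7 kcal/mol.

The count for this class covers 533 pairs built from 315 reactions: signs aside, the median is 8.9 kcal/mol for a reaction energy's shift and 1.1 kcal/mol for a difference's change, and 2.3 kcal/mol bounds the change in eight pairs out of ten; a lower member is named at B3LYP/def2-SVP in 419 pairs; at B3LYP-D3(BJ)/def2-SVP that member stays lower in 364, gives way in 4, and the call is too close in 51; this pair was itself counted.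

Looking ahead to the next pair of this class, carry the difference at B3LYP/def2-SVP over unchanged; eight times out of ten the difference at B3LYP-D3(BJ)/def2-SVP lies within 2.3 kcal/mol of that; in 364 of the 419 ranked pairs the lower member stays the same; single reaction energies are shifted at least twice as much, 8.9 kcal/mol against 1.1 kcal/mol in the median; what is measured is the change of level, not the error of either level.

Carried over unchanged, this pair's difference would be off by 1.7 kcal/mol, within the 2.3 kcal/mol allowed; at B3LYP/def2-SVP as at B3LYP-D3(BJ)/def2-SVP, the lower reaction energy belongs to the trifluoromethyl member.

How often such an estimate holds was counted on some computed cases of the class; for further cases it may hold less often.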